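The bonds at stake in `N#C[C@H:4]1[C:8](=O)[CH:6]=[C:7]1c1ccccn1>>N#C/[CH:4]=[C:7](/c1ccccn1)[CH:6]=[C:8]=O` are C8-C4, C8-C6, C7-C4 and C6-C7. The step drawn here, read from left to right, is an electrocyclic ring opening of a cyclobutenone to a vinylketene. The reactant `N#C[C@H:4]1[C:8](=O)[CH:6]=[C:7]1c1ccccn1` holds a four-membered carbon ring that runs from C4 through C8, C6 and C7 back to C4. C8 is the carbonyl carbon of this ring, bonded to C4 and C6 by single bonds and to its oxygen by a double bond. C6 carries one hydrogen and is joined to C7 by the double bond of the ring. C7 bears a pyridyl group, attached through the pyridine carbon next to the ring nitrogen, and is joined to C4 by a single bond. C4 is a saturated stereocentre; beyond its two ring neighbours it carries the cyano group and one hydrogen. The four ring carbons are the reacting atoms, and the bonds to the cyano group and the pyridyl group stay as drawn. C8-C4 breaks, and the ring opens to a chain. C8-C6 rises to a double bond, C7-C4 rises to a double bond, and C6-C7 drops to a single bond. In the product `N#C/[CH:4]=[C:7](\[CH:6]=[C:8]=O)c1ccccn1`, C8 is the central carbon of a ketene, doubly bonded to both C6 and its oxygen. C7 keeps the pyridyl group and is now doubly bonded to C4. C4 is now an alkene carbon bearing the cyano group and one hydrogen, and its stereocentre is gone. Geometries from B3LYP-D3(BJ)/def2-SVP; on them electronic energies in the gas phase, barriers from the minimum at the reactant end of the path. From B3LYP-D3(BJ)/def2-SVP to ωB97M-V/def2-TZVP this step's barrier goes from 21.8 kcal/mol to 25.0 kcal/mol: by +3.2 kcal/mol. Among the 91 steps of its class computed alike the median move is +4.1 kcal/mol; between +2.9 kcal/mol and +5.2 kcal/mol lie eight of ten: this step lies inside that span. What to allow for on a next step of this class computed alike: 1.2 kcal/mol around the barrier at B3LYP-D3(BJ)/def2-SVP with the class's median added, as in eight of ten or more of these steps. Tried on this step: 25.9 kcal/mol expected, 25.0 kcal/mol found at ωB97M-V/def2-TZVP: off by 0.9 kcal/mol, inside the allowance.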